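`N#Cc1cccc([C:7]#[N+:2][O-:4])c1.C/[CH:9]=[CH:5]/C=O`

Student: How much does the barrier of this ring closure change when the level of theory changes?

Tutor: Start with the bonds. Two new bonds form in this step, C7-C5 and O4-C9. Nothing on the drawing breaks outright. C5-C9 drops to a single bond, and C7-N2, drawn as a triple bond in `N#Cc1cccc([C:7]#[N+:2][O-:4])c1`, is drawn as a double bond in the product. Look at where the new bonds land. C7 carries the benzene ring with the cyano group, and its new bond goes to C5, the carbon that bears the aldehyde group. O4 bonds to C9, the carbon that bears the methyl group. The product `C[C@@H:9]1[O:4][N:2]=[C:7](c2cccc(C#N)c2)[C@H:5]1C=O` holds a ring of five atoms: C9, O4, N2, C7 and C5. At the saddle point, the reacting atoms form a ring of five atoms as well.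

That saddle point and the minima on both sides were optimised at B3LYP-D3(BJ)/def2-SVP, and every other level here is a single point on those geometries. Your question now splits into three smaller ones. What does going to another level do to the barrier? How high is the barrier at each level? And what becomes of the reaction energy?

Before any number, the convention: the level is B3LYP-D3(BJ)/def2-SVP in the gas phase and the energies are given in electronic energy, unless something else is named; a barrier is counted from the separated molecules.

Take the shifts before the barriers themselves. Begin with B3LYP/6-31G(d): going from B3LYP-D3(BJ)/def2-SVP to B3LYP/6-31G(d)//B3LYP-D3(BJ)/def2-SVP, in electronic energy in the gas phase, raises the barrier, counted from the separated molecules, by 6.7 kcal/mol. Then turn to ωB97X-D/6-311+G(d,p): going from B3LYP-D3(BJ)/def2-SVP to ωB97X-D/6-311+G(d,p)//B3LYP-D3(BJ)/def2-SVP, in electronic energy in the gas phase, raises the barrier, counted from the separated molecules, by 5.9 kcal/mol.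

Now the barriers, level by level. On the geometries optimised at B3LYP-D3(BJ)/def2-SVP, the saddle point's and those of the minima on both sides, the barrier in electronic energy above the separated molecules in the gas phase comes to 5.1 kcal/mol at B3LYP-D3(BJ)/def2-SVP, 11.8 kcal/mol at B3LYP/6-31G(d) and 11.0 kcal/mol at ωB97X-D/6-311+G(d,p).

That leaves the whole step, from the two reactants to the ring. For this step the calculation has a reaction energy of -40.2 kcal/mol in electronic energy between the separate, relaxed molecules of the two sides at B3LYP-D3(BJ)/def2-SVP in the gas phase. Next stands a reaction energy of -35.4 kcal/mol in electronic energy between the separate, relaxed molecules of the two sides at B3LYP/6-31G(d)//B3LYP-D3(BJ)/def2-SVP in the gas phase. The third value is a reaction energy of -43.7 kcal/mol in electronic energy between the separate, relaxed molecules of the two sides at ωB97X-D/6-311+G(d,p)//B3LYP-D3(BJ)/def2-SVP in the gas phase.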